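`COC(=O)[C:2]1=[C:3](F)[N:4](C)[C:5](=[O:7])[C:10]1=[O:1]>>COC(=O)[C:2](/[C:3](F)=[N:4]/C)=[C:10]=[O:1].[C-:5]#[O+:7]`

`COC(=O)[C:2]1=[C:3](C(F)(F)F)[N:4](C)[C:5](=[O:7])[C:10]1=O>>COC(=O)[C:2](/[C:3](C(F)(F)F)=[N:4]/C)=[C:10]=O.[C-:5]#[O+:7]`

The pair shown is made of two reactions of a single class: from left to right as drawn, a loss of carbon monoxide from a pyrrole-2,3-dione to an imidoylketene each time.

Both the fluoro member and the trifluoromethyl member have a single molecule with a five-membered ring on the left-hand side and two molecules on the right-hand side. In each left-hand molecule the ring atoms in sequence are C2, C3, N4, C5 and C10, with C10 bonded back to C2. C2 and C3 are joined by a double bond, C5 and C10 each carry a carbonyl oxygen, N4 bears a methyl group and C2 bears the methyl ester group. On the right-hand side stand an open-chain imidoylketene, which holds C2, C3, N4 and C10, and carbon monoxide, which holds C5 and O7. Two ring bonds are gone on the right-hand side: N4-C5 breaks and C5-C10 breaks. N4-C3 rises to a double bond, and C10-C2 rises to a double bond. C2-C3 drops to a single bond. C5-O7 rises to a triple bond. The one group that is changed sits on C3: a fluorine atom in the fluoro member, and a trifluoromethyl group, bonded through its carbon, in the trifluoromethyl member. On the left-hand side the group stands on a ring atom whose bonds change, directly beside N4 and C2, and C3 is bonded to neither C5 nor C10. On the right-hand side the group is on C3 of the imidoylketene, with C2 between C3 and C10.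

The structures of reactants and products were optimised once, at B3LYP-D3(BJ)/def2-SVP, and their harmonic frequencies come from that level too; what is compared throughout is the reaction energy at B3LYP-D3(BJ)/def2-SVP in the gas phase; one definition serves both members: right-hand side less left-hand side, taken between the separate, relaxed molecules of the two sides; a difference of 1.0 kcal/mol or less is too close to call; above that, the lower reaction energy is the more negative or less positive one; in the free energies the temperature is 298.15 K and each molecule is an ideal gas at 1 atm; two product molecules have more free motion than the one reactant had, and only the free energy counts that gain of entropy.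

The fluoro member has a reaction energy of 31.3 kcal/mol in electronic energy, the trifluoromethyl member one of 35.2 kcal/mol; the difference comes to 3.9 kcal/mol, and the lower value belongs to the fluoro member.

Taken in free energy, the reaction energy is 14.9 kcal/mol in the fluoro member's case and 19.2 kcal/mol in the trifluoromethyl member's: a difference of 4.3 kcal/mol, and the fluoro member lies lower.

On paper, the trifluoromethyl member's reaction forwards and the fluoro member's backwards add up to an exchange, whose energy is the trifluoromethyl member's reaction energy less the fluoro member's.

The fluoro member's reaction energy shifts by -16.4 kcal/mol between electronic energy and free energy; the trifluoromethyl member's shifts by -16.0 kcal/mol; the difference between the two changes by 0.4 kcal/mol, from +3.9 kcal/mol to +4.3 kcal/mol.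

The count for this class covers 202 pairs built from 139 reactions: signs aside, the median is 16.5 kcal/mol for a reaction energy's shift and 0.4 kcal/mol for a difference's change, and 0.8 kcal/mol bounds the change in eight pairs out of ten; ranking is possible in electronic energy for 150 pairs: in free energy the ranking comes out the same in 144, opposite in none, too close to call in 6; that count includes this pair.

For a pair of the class that was not counted, no correction is applied: the difference in electronic energy is taken over in free energy, and eight times out of ten that misses by 0.8 kcal/mol or less; in 144 of the 150 ranked pairs the lower member stays the same; one reaction energy alone shifts by 16.5 kcal/mol in the median, at least double the 0.4 kcal/mol of a difference; the 0.8 kcal/mol reflects how the differences scatter, not how accurate the harmonic treatment is.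

This pair's own difference changes by 0.4 kcal/mol between the two settings, within the rule's 0.8 kcal/mol; and the fluoro member keeps the lower reaction energy from electronic energy to free energy.

How often such an estimate holds was counted on some computed cases of the class; for further cases it may hold less often.

B3LYP-D3(BJ)/def2-SVP puts the electronic reaction energies too high: on the same geometries ωB97M-V/def2-TZVP gives +21.6 kcal/mol for the fluoro member and +24.4 kcal/mol for the trifluoromethyl member.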